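Picture what the forecaster had to work with: two drawn molecules, the list of bonds that change, and the question. It had no geometry, no energy and no bond order. You are in the same position for the next few minutes, so look at the drawing with me.

The reaction is `CC(O)N=[C:2]=[O:7].C[CH3:5]>>CC(O)/N=[C:2](\[OH:7])[CH2:5]C`. To fix the names, partner A is `C[CH3:5]`, which bears C5 and H5, and partner B is `CC(O)N=[C:2]=[O:7]`, which bears C2 and O7. What has to happen? C5-C2 forms, O7-H5 forms, and C5-H5 breaks. The four reacting atoms C5, H5, O7 and C2 close a ring of four atoms at the transition state. The product is `CC/C(O)=N/C(C)O`, in which the hydrogen sits on oxygen and the ethyl group on the former central carbon of the cumulated unit.

How did the forecast run from there? The forecaster reasoned that the alkane offers nothing next to C5 that would weaken its bond to hydrogen or steady a developing charge. It thought that handing the hydrogen over within so tight a ring would give poor orbital overlap. The forecaster judged C2 to be electrophilic and O7 reasonably basic, but it thought that these traits could not make up for the cost. A demanding climb was therefore expected, placed by the forecaster in the middle of the range that it assumed for uncatalysed additions of this type. For the hydrogen, the forecaster pictured a place roughly midway between carbon and oxygen, and it expected the distance to oxygen to be the somewhat shorter of the two. The forecaster assumed that the overall change would release only a little energy, so it expected a central transition state.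

Now to the optimised saddle point. Where is the hydrogen? In partner A you start with C5-H5 at 1.10 Å at the reactant end of the path. At the top of the path the calculation has C5-H5 at 1.32 Å at the transition state. The forecast of 1.35 Å for C5-H5 was 0.03 Å too long, which counts as a hit. On the oxygen side the same structure shows O7-H5 at 1.38 Å, on the way to O7-H5 at 0.97 Å at the product end of the path. On that distance, the blind forecast of 1.30 Å for O7-H5 at the transition state was 0.08 Å too short, which counts as a hit. The guess that the distance to oxygen would be the shorter of the two did not hold, though: the hydrogen sits slightly nearer to carbon. The carbon-carbon contact completes the ring, with C5-C2 at 1.86 Å.

What moves when the system crosses the top? The vibrational analysis yields a single imaginary frequency of 1762i cm-1. Within that mode, C5-H5 makes up 56% of the stretching of the three forming and breaking bonds in the imaginary mode, and O7-H5 makes up 43% of the stretching of the three forming and breaking bonds in the imaginary mode.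

How far have the bonds come? A word on definitions: the bond orders are of Wiberg's kind, in the IAO basis and the charges are IAO charges, at B3LYP-D3(BJ)/def2-SVP. On that scale C5-H5 has made 64% of its change in bond order at the transition state, and O7-H5 has made 28% of its change in bond order. For the new carbon-carbon link, C5-C2 has made 52% of its change in bond order. Over the whole set, the three forming and breaking bonds have made 48% of their change in bond order on average. As for the place of the saddle point between the two ends, the blind forecast that the transition state would be central holds: the saddle point is central.

That leaves the height of the climb. Here is the convention: barriers are counted from the separated molecules; unless something else is named they are given in electronic energy, in the gas phase, at ωB97M-V/def2-TZVP//B3LYP-D3(BJ)/def2-SVP. You can split the cost at the level of the geometry: the 34.9 kcal/mol of electronic energy to distort partner A, the 36.7 kcal/mol of electronic energy to distort partner B and the electronic interaction energy of 6.2 kcal/mol between them add up to the barrier of 77.8 kcal/mol in electronic energy above the separated molecules at B3LYP-D3(BJ)/def2-SVP in the gas phase. The refined single-point energy then comes to a barrier of 77.7 kcal/mol in electronic energy above the separated molecules at ωB97M-V/def2-TZVP//B3LYP-D3(BJ)/def2-SVP in the gas phase. Against this value, the blind forecast of 66.0 kcal/mol for the barrier in electronic energy above the separated molecules at ωB97M-V/def2-TZVP//B3LYP-D3(BJ)/def2-SVP in the gas phase was 11.7 kcal/mol too low.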